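A: Here is the step as drawn: `c1c(C)c(OC[CH:1]=[CH2:4])[c:6]c(c1)[C@]1(C)CC[C@](O)(C)C1=C>>c1cc(C)c2[c:6](c1[C@@]1(C)C(=C)[C@](CC1)(C)O)[CH2:4][CH:1]CO2`. C6 is the radical carbon of the benzene ring. One of its ring neighbours carries the oxygen of the allyl group, and the other carries the quaternary carbon of the cyclopentane ring.

B: And the alkene?

A: C1 bears one hydrogen and the methylene joined to oxygen. C4 is the terminal methylene carbon.

B: What about the hydroxyl group and the exocyclic methylene on the cyclopentane ring?

A: Neither is bonded to C1, C4 or C6.

B: Which bonds change?

A: C4-C6 forms, and C4-C1 falls to a single bond. In the product, C1 is the radical carbon. The change drawn is an attack of an aryl radical on an allyl group that closes a six-membered ring.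

B: So the open questions are these. How far apart are C4 and C6 in the transition structure? How much has C4-C1 stretched there? And what is the barrier?

A: Take the geometry of the saddle point. The optimised transition state has C4-C6 measuring 2.29 Å at the saddle and C4-C1 measuring 1.35 Å at the transition state.

B: What do the two sides show for comparison?

A: The reactant has C4-C1 measuring 1.32 Å at the start of the path. The product has C4-C6 of length 1.52 Å at the product end of the path and C4-C1 measuring 1.49 Å at the end of the path.

B: Now the energy. How high is the climb?

A: For the energies, values are gas-phase electronic energy, measured from the minimum on the reactant side. The neural network potential OrbMol v2 gave energies and structures. This ring closure has a barrier that comes to 8.7 kcal/mol. A single starting conformer underlies the barrier.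

B: And where does the product lie?

A: The calculation puts the step at a reaction energy of -31.8 kcal/mol between the minima at either end. The potential approximates ωB97M-V in def2-TZVPD.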